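Question: for the transfer of two hydrogen atoms from `[H]/N=C/C` to `[H]/N=C(\C)CC`, how high is the barrier, how long are the two forming bonds at the saddle point, and where between the two sides does that saddle point stand?

The forecaster could see the drawn structures, the list of bonds that change, and the level and the medium of the calculation. It could see no energy, no length and no bond order. The labelled reaction is `[H]/[N:3]=[C:9](\C)CC.C/[CH:1]=[N:7]/[H]>>CC[CH:9](C)[NH2:3].C[C:1]#[N:7]`. Read off these structures, C1 in the reactant `[H]/[N:7]=[CH:1]/C` carries H1 and its nitrogen N7 carries H7. In the products, `CC[CH:9](C)[NH2:3]` and `C[C:1]#[N:7]`, both hydrogen atoms sit on the other molecule. C9-H1 forms and H7-N3 forms. C1-H1 breaks and N7-H7 breaks. The six reacting atoms C1, H1, C9, N3, H7 and N7 make up a ring at the transition state.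

On the barrier, the forecaster reasoned that adding two hydrogen atoms to one imine would release about what removing two from the other would cost. The forecaster concluded that the product side would offer no strong pull. It reasoned further that one bond from carbon to hydrogen would have to be given up and another made at a carbon atom bearing a methyl and an ethyl group. For a group transfer of this kind the forecaster expected a barrier typical of those that cleave a bond between carbon and hydrogen.

On the lengths, the forecaster argued that a hydrogen atom between two nitrogen atoms of like basicity should be handed over more readily than one between two carbon atoms. It therefore expected H7-N3 to be the shorter of the two forming bonds and C9-H1 the longer one.

On the position, the forecaster thought that both transfers would stand near the middle of their change and that the energy balance would be close to even. From this it expected a central transition state.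

The RGD1 data set reports no path followed from this saddle point at a DFT level; it assigned the saddle point to this reaction with a trained classifier. The saddle point and the energies are the set's: electronic energies at B3LYP-D3/TZVP in the gas phase, each side as the set optimised it, each molecule on its own. Ours, at B3LYP-D3(BJ)/def2-SVP on the set's geometries, are the bond orders (Wiberg, IAO basis) and the IAO charges.

The geometry comes before the energies. For the bond from carbon to the arriving hydrogen atom, the optimised saddle point has C9-H1 at 1.60 Å at the transition state, with its breaking counterpart C1-H1 at 1.25 Å. For this forming bond, the forecast of 1.45 Å for C9-H1 is 0.15 Å shorter than the calculated value and counts as a hit. Between the two nitrogen atoms the same structure shows H7-N3 at 1.15 Å and N7-H7 at 1.46 Å. The forecast of 1.30 Å for H7-N3 is 0.15 Å longer than the calculated value and counts as a hit.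

The bond orders say how much of each change is in place at the saddle point. On the carbon side, C9-H1 stands at 31% of its change in bond order, and C1-H1 stands at 33% of its change in bond order. On the nitrogen side, H7-N3 stands at 65% of its change in bond order, and N7-H7 stands at 67% of its change in bond order. The two sides can be set against each other: at the transition state, C9-H1 is less advanced than H7-N3. The unevenness is expressed by a synchronicity of 0.77 at the transition state. Over the whole ring, on average the four forming and breaking bonds stand at 49% of their change in bond order at the transition state. As to where the saddle point stands between the two sides, the blind forecast that the transition state would be central holds: this is a central transition state.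

The energies remain. For the balance between the two sides the calculation gives a -12.2 kcal/mol reaction energy. At this level, the reaction runs further downhill than the nearly even balance that the forecaster expected. The back reaction faces a 39.2 kcal/mol reverse barrier above the separate products. In the forward direction the computed result is a barrier of 27.0 kcal/mol above the separate reactants. Against that number, the blind forecast of 37.0 kcal/mol for the barrier lies 10.0 kcal/mol over the calculated value.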